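Let us put the step on the board and read it slowly: `CC(=O)O[C:5]1=[CH:9][CH:8]=[CH:2][C:6](C)(C)[S:7]1>>CC(=O)O[C:5](/[CH:9]=[CH:8]\[CH:2]=[C:6](C)C)=[S:7]`.

One bond has to break, S7-C6, and no new bond has to be made anywhere. Everything else is a reshuffling of the drawn double bonds around the six-membered ring. S7-C5 rises to a double bond, C6-C2 rises to a double bond, and C8-C9 rises to a double bond. C2-C8 drops to a single bond, and C9-C5 drops to a single bond. The ester oxygen stays on C5, and the two methyl groups stay on C6, which becomes the end of the open chain. The step drawn here, read from left to right, is a six-electron ring opening of a 2H-thiopyran, in which the bond from sulfur to the saturated ring carbon breaks, to an open-chain thiocarbonyl compound with a cis middle double bond.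

We locate the saddle point and the minima on both sides at B3LYP-D3(BJ)/def2-SVP, and all our geometries come from there. Three questions now stand on the board. How high is the saddle point above the ring? How much does that height differ at other levels on these structures? And where does the open chain lie relative to the ring?

Before we write any energy, the convention: barriers are counted from the reactant at its lowest located minimum; unless something else is named they are given in electronic energy, in the gas phase, at B3LYP-D3(BJ)/def2-SVP. For the height of the saddle point, the calculation gives a 22.2 kcal/mol barrier in electronic energy above the reactant at its lowest located minimum at B3LYP-D3(BJ)/def2-SVP in the gas phase. Now we keep the optimised structures and take single points. The next entry on the board is a 22.0 kcal/mol barrier in electronic energy above the reactant at its lowest located minimum at B3LYP-D3(BJ)/def2-TZVP//B3LYP-D3(BJ)/def2-SVP in the gas phase. Beside it we write a 26.6 kcal/mol barrier in electronic energy above the reactant at its lowest located minimum at PBE0-D3(BJ)/def2-TZVP//B3LYP-D3(BJ)/def2-SVP in the gas phase.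

Now the open chain against the ring. Our starting entry here is an 8.1 kcal/mol reaction energy in electronic energy between the separate, relaxed molecules of the two sides at B3LYP-D3(BJ)/def2-SVP in the gas phase. The first single point on the two minima gives a 7.9 kcal/mol reaction energy in electronic energy between the separate, relaxed molecules of the two sides at B3LYP-D3(BJ)/def2-TZVP//B3LYP-D3(BJ)/def2-SVP in the gas phase. The second gives a 13.2 kcal/mol reaction energy in electronic energy between the separate, relaxed molecules of the two sides at PBE0-D3(BJ)/def2-TZVP//B3LYP-D3(BJ)/def2-SVP in the gas phase.

Finally, we set the two single-point barriers against the geometry's own level, in the order we have just used. Set against B3LYP-D3(BJ)/def2-SVP, B3LYP-D3(BJ)/def2-TZVP//B3LYP-D3(BJ)/def2-SVP moves the barrier, counted from the reactant at its lowest located minimum, by 0.2 kcal/mol, which counts as about the same, both in electronic energy in the gas phase. Then comes the remaining entry. Set against B3LYP-D3(BJ)/def2-SVP, PBE0-D3(BJ)/def2-TZVP//B3LYP-D3(BJ)/def2-SVP raises the barrier, counted from the reactant at its lowest located minimum, by 4.4 kcal/mol, both in electronic energy in the gas phase.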